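The bonds to be made in `C[C:4](C)=[S+:2][O-:8].CC/[CH:5]=[CH:6]/C=O>>CC[C@@H:5]1[O:8][S:2][C:4](C)(C)[C@H:6]1C=O` are C4-C6 and O8-C5, two new single bonds that link the two molecules on the left. In the same step, C4-S2 drops to a single bond and C6-C5 drops to a single bond. S2-O8 is drawn as a single line on both sides of the arrow. No bond is marked as breaking: every atom on the left keeps the neighbours it had and gains or retains a place in the new framework.

The sulfur-containing molecule offers a chain of three reacting atoms. C4 carries two methyl groups and is double-bonded to S2, and S2 is bonded to O8. As drawn, S2 bears a formal positive charge and O8 a formal negative one, which places C4 and O8 at the two ends of the chain with S2 in the middle. In the other molecule, C5 and C6 are joined by a double bond drawn trans. C5 carries an ethyl group and C6 a formyl group, and each of the two carbons keeps one hydrogen. The formyl group bears no label and is drawn unchanged on the right.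

The labels across the arrow fix the orientation. The chain end C4 joins C6, the carbon with the formyl group, and the chain end O8 joins C5, the carbon with the ethyl group. Both ends of the chain are thus tied to both carbons of the alkene unit, so a ring closes. The drawn product is a ring of five atoms, running C4, S2, O8, C5, C6 and back to C4. In it S2 has two single bonds and no formal charge, and C5 and C6 are drawn as stereocentres.

At the saddle point the reacting atoms form a ring of five atoms, and the transition state is exo, with the formyl group s-trans to the reacting C6-C5 double bond. What the drawing leaves open is the height of that saddle point.

Energies are electronic, at B3LYP-D3(BJ)/def2-SVP; the barrier is counted from the complex of the two partners; each number in a solvent rests on single points at the gas-phase geometries and is set against the gas phase; 0.5 kcal/mol or less counts as about the same. The calculation gives this step a barrier of 18.7 kcal/mol in the gas phase. For acetonitrile, the conductor-like model raises the barrier by 0.5 kcal/mol; SMD raises it by 0.2 kcal/mol: both count as about the same as in the gas phase. For toluene, the conductor-like model raises the barrier by 0.3 kcal/mol; SMD raises it by 0.3 kcal/mol: both count as about the same as in the gas phase. In the conductor-like model the barrier comes out about the same in acetonitrile and in toluene: 0.2 kcal/mol apart. Charges are IAO charges. The labelled atoms are C4, S2 and O8 of the three-atom chain and C5 and C6 of the alkene unit, and at them C4-C6 and O8-C5 form, C4-S2 drops to a single bond, C6-C5 drops to a single bond, and S2-O8 is the bond drawn single on both sides. The labelled atoms bear 0.49 e less charge, whatever its sign, at the transition state than at the reactant end of the path. Take 100 steps computed alike whose labelled atoms bear over 0.10 e less charge, signs aside, at the transition state: acetonitrile in the conductor-like model lowers the barrier in 31 of them, leaves it about the same in 36 and raises it in 33; this step is among the 36 with about the same barrier; in SMD acetonitrile leaves this step's barrier about the same. A basis as small as def2-SVP describes oxidised sulfur poorly. B3LYP-D3(BJ)/def2-SVP puts this step's gas-phase barrier too low: on the same geometries ωB97M-V/def2-TZVP gives 26.3 kcal/mol.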